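Which bonds have to be broken and which made in `O=[C:3]1[CH2:1][C:9](F)(F)[CH2:7]1>>O=[C:3]=[CH2:1].F[C:9](F)=[CH2:7]`? As drawn, from left to right, this step is a [2+2] cycloreversion of a cyclobutanone to a ketene and an alkene. Start on the left, where you have one molecule, `O=[C:3]1[CH2:1][C:9](F)(F)[CH2:7]1`, a cyclobutanone with a ring of four carbon atoms. Which bonds go? C1-C9 breaks and C7-C3 breaks, two opposite sides of the ring. What is new on the right? You can look for a new connection between two atoms and you will find none: the new bonding lies in the two ring bonds that remain. C1-C3 rises to a double bond, and C9-C7 rises to a double bond. What do you have at the end? Two separate molecules: the ketene `O=[C:3]=[CH2:1]`, built from C3 and C1, and the alkene `F[C:9](F)=[CH2:7]`, built from C9 and C7. And what sits on the reacting atoms? C3 carries the oxygen and C9 carries both fluorine atoms, so the ketene takes the oxygen and the alkene takes the fluorines. C1 and C7 are the two methylene carbons, and each ends up as the methylene end of one product.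

A single level serves throughout, B3LYP-D3(BJ)/def2-SVP in the gas phase, for geometries and harmonic frequencies too; both reaction energies are differences between the separate, relaxed molecules of the two sides, product side less reactant side; in this class one molecule becomes two. The electronic reaction energy of this step, 29.8 kcal/mol, becomes 25.8 kcal/mol with zero-point energy: the correction amounts to -4.0 kcal/mol. The correction is a change in zero-point energy, the energy that every vibration keeps even at absolute zero: two molecules made from one have fewer vibrations together than the one had. Class aside, over 8,144 computed steps in which one molecule becomes two, none larger than 24 non-hydrogen atoms, around a median of -3.8 kcal/mol, four in five of the corrections lie from -5.0 kcal/mol to -2.4 kcal/mol; without a class to go by, the estimate is the electronic reaction energy less 3.8 kcal/mol, give or take 1.4 kcal/mol. Within the class, over 53 counted steps, the correction has its median at -4.6 kcal/mol; -5.0 kcal/mol to -4.4 kcal/mol holds four of five; this step's own correction lies over that range. With the class known, take 4.6 kcal/mol off a further step's electronic reaction energy to get the one with zero-point energy, with a margin of 0.4 kcal/mol (how far that range reaches from its median); the margins told here describe the correction's spread, not the reaction energy's accuracy. Here the rule by the count of molecules yields 26.0 kcal/mol and the calculation 25.8 kcal/mol: a gap of 0.2 kcal/mol, inside that rule's margin of 1.4 kcal/mol. By the class's median, 29.8 kcal/mol less 4.6 kcal/mol, the estimate for this step is 25.2 kcal/mol: a gap of 0.6 kcal/mol to the computed 25.8 kcal/mol, outside the class's margin of 0.4 kcal/mol; the nearer estimate is the coarser one.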